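Look first at what sits on and beside the reacting atoms. The diene `F[C:7]([CH:8]=[CH2:1])=[CH2:6]` runs C1, C8, C7, C6, with both ends as plain methylene groups and a fluorine on the inner carbon C7. Its partner `O=C1C=C(Br)C(=O)[CH:5]=[CH:2]1` offers C5 and C2, each bearing one hydrogen and each next to a carbonyl group; the bromine stands on the other double bond of that ring. What has to happen? C1-C5 forms and C6-C2 forms, C8-C7 rises to a double bond, and C1-C8, C7-C6 and C5-C2 each drop to a single bond. The reacting atoms form a ring of six atoms at the transition state, which is endo.

What would you say about the energies with no computer at hand? The forecaster reasoned that the two carbonyl groups and the bromine should make the quinone a strong acceptor. It thought the fluorine would perturb the diene only weakly and would not get in the way at the bonding ends. The forecaster expected the barrier to fall below that of a plain diene with a plain alkene. For the reaction energy, the forecaster argued that trading two pi bonds for two sigma bonds should release much energy, but that lost conjugation in the quinone and eclipsing at the ring fusion would take some of it back.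

Now we need a convention: the level is ωB97M-V/def2-TZVP//B3LYP-D3(BJ)/def2-SVP in the gas phase and the energies are given in electronic energy, unless something else is named; a barrier is counted from the separated molecules. For this saddle point the calculation gives a 14.2 kcal/mol barrier in electronic energy above the separated molecules at ωB97M-V/def2-TZVP//B3LYP-D3(BJ)/def2-SVP in the gas phase. On the height of the climb, the blind forecast of 13.0 kcal/mol for the barrier in electronic energy above the separated molecules at ωB97M-V/def2-TZVP//B3LYP-D3(BJ)/def2-SVP in the gas phase came out 1.2 kcal/mol too low, which counts as a hit. The blind forecast of -32.0 kcal/mol for the reaction energy in electronic energy between the separate, relaxed molecules of the two sides at ωB97M-V/def2-TZVP//B3LYP-D3(BJ)/def2-SVP in the gas phase came out 13.1 kcal/mol too high.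

Is that the only number you may call the barrier? Walk through the kinds of energy. Zero-point energy is the vibrational energy that a molecule keeps even in its lowest vibrational state. Going from electronic energy to electronic energy with zero-point energy at B3LYP-D3(BJ)/def2-SVP in the gas phase raises the barrier, counted from the separated molecules, by 1.5 kcal/mol. Next, going from electronic energy to enthalpy at B3LYP-D3(BJ)/def2-SVP in the gas phase moves the barrier, counted from the separated molecules, by 0.8 kcal/mol, which counts as about the same. The free energy comes as a 29.3 kcal/mol barrier in free energy (harmonic, 1 atm) above the separated molecules at ωB97M-V/def2-TZVP//B3LYP-D3(BJ)/def2-SVP in the gas phase. With the low modes treated differently you get a 30.0 kcal/mol barrier in free energy (low modes after Grimme, 1 atm) above the separated molecules at ωB97M-V/def2-TZVP//B3LYP-D3(BJ)/def2-SVP in the gas phase. Changing the standard state leaves a 28.1 kcal/mol barrier in free energy (low modes after Grimme, 1 M) above the separated molecules at ωB97M-V/def2-TZVP//B3LYP-D3(BJ)/def2-SVP in the gas phase.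

And from where do you count? Start at the complex and you find a 17.8 kcal/mol barrier in electronic energy above the complex of the two partners at ωB97M-V/def2-TZVP//B3LYP-D3(BJ)/def2-SVP in the gas phase. In the free energy that same zero yields a 20.6 kcal/mol barrier in free energy (low modes after Grimme, 1 atm) above the complex of the two partners at ωB97M-V/def2-TZVP//B3LYP-D3(BJ)/def2-SVP in the gas phase.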